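How high is the barrier when each of these molecules turns about the bond between its rings? OrbMol v2 (a neural network potential) yielded geometries and energies. The answer begins at the drawings, with `[c:5]1(-[c:1]2[cH:4]ccc[c:3]2[OH:8])[cH:7]cc([n:2]1CC[C@@H]1C[C@H](CC(=O)O1)O)C`, molecule A, and `c1cc(ccc1)CC[c:9]1cc(O)c[cH:10][c:16]1-[c:14]1[c:12]([OH:15])cc(CCc2ccccc2)c[cH:13]1`, molecule B. Molecule A joins a benzene ring carrying a hydroxy group to a pyrrole ring at C1-C5; the pyrrole also holds a methyl group, and its nitrogen N2 leads through an ethylene chain to a lactone ring with its own hydroxy group. Molecule B joins two benzene rings at C14-C16, each ring holding a hydroxy group and a phenylethyl chain. In each the step is the passage of two joined aromatic rings through one plane. Alike in both is the phenol side: one carbon beside the axis holds a hydroxy group and the other holds a hydrogen. The partner ring is where they part: a pyrrole in molecule A, with nitrogen on one flank of the axis, and a benzene ring in molecule B, with carbon on both flanks. Take molecule A first. Next to the axis of molecule A, C4 bears a hydrogen, C3 bears a hydroxy group, C7 bears a hydrogen and N2 bears a methylene carbon. At the top of the barrier C3 of molecule A faces C7 and C4 faces N2. The angle between the two ring planes of molecule A moves from about 55° through 21° at the top of the barrier to about 55°. On the edge where C3 of molecule A faces C7, the closest contact at the top of the barrier is O8···H7 at 2.20 Å. The potential aims to copy ωB97M-V/def2-TZVPD. Of the four atoms beside the axis of molecule B, C12 bears a hydroxy group, C13 bears a hydrogen, C9 bears a methylene carbon and C10 bears a hydrogen. Going through the plane brings C12 of molecule B past C10 and C13 past C9. The angle between the two ring planes of molecule B goes from about 75° in the starting form to 0° at the top of the barrier and to about 75° in the final form. Where C12 of molecule B passes C10, O15···H10 closes to 1.92 Å at the top of the barrier. Numbers mean gas-phase electronic energy, counted from the first minimum. The computation shows a barrier of 9.8 kcal/mol for molecule A and a 15.7 kcal/mol barrier for molecule B. A single starting conformer stands behind each barrier. Both steps return to a form drawn like the start. The end of molecule A lies at 0.9 kcal/mol against the start, which counts as level, and the step of molecule B ends 1.0 kcal/mol above its start. The barrier of molecule B is 5.9 kcal/mol higher than that of molecule A. The rings beyond the axis are a pyrrole in molecule A and a benzene ring in molecule B, and the chains on them are unlike as well. These are different molecules, so a gap in barrier need not come from the axis alone. Each drawing offers a second sense of turning, with the hydroxy group carried past the other flank. A single transition state was computed for each molecule, and more may exist.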